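`C[C:9]#[N+:3][N-:6]/[CH:1]=[N:4]/C(F)F`

A methyl group sits on C9, a difluoromethyl group sits on N4, and C1 carries a hydrogen; the step as drawn is `C[C:9]#[N+:3][N-:6]/[CH:1]=[N:4]/C(F)F>>C[c:9]1[n:3][n:6][cH:1][n:4]1C(F)F`. As drawn, from left to right, this step is a ring closure of an N-imidoyl nitrile imine to a 4H-1,2,4-triazole. The left side is an open chain with a formal plus charge on N3 and a formal minus charge on N6. C9-N3 is drawn as a triple bond there, N6-C1 as a single bond and C1-N4 as a double bond. The right side is a five-membered ring of C9, N3, N6, C1 and N4, drawn with no formal charges. The new bond is C9-N4, and it closes that ring. No link between two atoms is gone outright. C9-N3 is drawn as a double bond on the right. N6-C1 rises to a double bond. C1-N4 drops to a single bond. Both reaction energies are taken between the reactant and the product, each at its lowest located minimum, the reactant side's energy being taken off the product side's; the class is one in which one molecule becomes another; energies, geometries and harmonic frequencies alike come from B3LYP-D3(BJ)/def2-SVP, gas phase; 298.15 K, every species an ideal gas at 1 atm. A correction of +4.0 kcal/mol leads from this step's reaction energy of -45.9 kcal/mol in electronic energy to -41.9 kcal/mol in free energy. The correction splits into +1.0 kcal/mol from zero-point energy and thermal enthalpy and +3.0 kcal/mol from the entropy term. Class aside, over 14,077 computed steps in which one molecule becomes another, none larger than 26 non-hydrogen atoms, the corrections have their median at 0.0 kcal/mol; -1.7 kcal/mol to +2.8 kcal/mol holds four in five; for a step whose class is not counted, that gives: the electronic reaction energy as it stands, margin 2.8 kcal/mol. The 33 steps counted for this class have their median correction at +4.6 kcal/mol, and four in five of the corrections lie between +4.1 kcal/mol and +6.1 kcal/mol; this step's own correction lies under that range. The finer rule puts the reaction energy in free energy of a further step of the class at its electronic reaction energy plus 4.6 kcal/mol, margin 1.5 kcal/mol, that range's farthest reach from its median; the two margins come from how far the corrections scatter; the error of the level itself is in neither. This step by the coarser rule: -45.9 kcal/mol unchanged, against -41.9 kcal/mol from the calculation, a gap of 4.0 kcal/mol, outside that rule's margin of 2.8 kcal/mol. With the class's median instead, -45.9 kcal/mol plus 4.6 kcal/mol makes -41.3 kcal/mol, 0.6 kcal/mol away from the computed -41.9 kcal/mol, inside the class's margin of 1.5 kcal/mol; the nearer estimate is the class's; since the class's margin is the longer side of the class's range, a step beyond the end nearer the median can still lie inside that margin.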